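The bonds that have to be made and broken stand in the reaction as drawn, `COC[CH2:9][CH2:3][Se@@:1](C)=[O:4]>>COC[CH:9]=[CH2:3].C[Se:1][OH:4]`. H9-O4 forms. H9-C9 breaks. C3-Se1 breaks. The step drawn here, read from left to right, is a selenoxide syn elimination.

The reactant, `COC[CH2:9][CH2:3][Se@@:1](C)=[O:4]`, is one open chain with selenium near its end. Se1 carries three groups as drawn: a methyl group, the oxygen O4 through a double bond, and the methylene carbon C3. The drawing also marks Se1 as a stereocentre. C3 is joined to C9, another methylene carbon, which bears H9 and a second hydrogen. The chain continues from C9 through one further methylene carbon to an ether oxygen that carries a methyl group. Neither that methoxymethyl group on C9 nor the methyl group on Se1 has a bond on the list of changes.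

In the reactant O4 and H9 are not bonded to each other. O4 is attached to Se1, H9 is attached to C9, and C3 links Se1 to C9, so the five atoms O4, Se1, C3, C9 and H9 make an open path through the molecule. At the saddle point these reacting atoms form a ring of five atoms. In the same step C9-C3 rises to a double bond and Se1-O4 drops to a single bond.

One molecule gives two. In `[CH2:3]=[CH:9]COC` the new feature is the double bond C9-C3, with C3 now a methylene end. In `C[Se:1][OH:4]` Se1 keeps its methyl group, and O4 now bears the former H9.

On geometries from B3LYP-D3(BJ)/def2-SVP throughout: electronic energies in the gas phase, with barriers from the reactant at its lowest located minimum. 26.2 kcal/mol at M06-2X/def2-TZVP, 27.0 kcal/mol at ωB97M-V/def2-TZVP: this step's barrier moves by +0.8 kcal/mol between the two. Over 62 steps of the class, computed alike, that change has a median of +0.8 kcal/mol; its middle eight tenths run from +0.4 kcal/mol to +1.1 kcal/mol: this step lies inside that span. A next step of this class computed alike: its barrier at M06-2X/def2-TZVP plus the class's median, give or take 0.4 kcal/mol, is what to expect at ωB97M-V/def2-TZVP: it held in eight of ten or more of these steps. For this step the sum is 27.0 kcal/mol and the barrier at ωB97M-V/def2-TZVP 27.0 kcal/mol: 0.0 kcal/mol apart, within the allowance; without the median added the miss is 0.8 kcal/mol; this step is one of the 62 steps counted.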